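`CC(C)/[CH:7]=[S+:8]/[O-:3].c1coc([CH:4]=[CH2:9])c1>>CC(C)[C@@H:7]1[S:8][O:3][C@H:4](c2ccco2)[CH2:9]1`

`CC(C)/[CH:7]=[S+:8]/[O-:3].C1CC([CH:4]=[CH2:9])C1>>CC(C)[C@@H:7]1[S:8][O:3][C@H:4](C2CCC2)[CH2:9]1`

The pair shown is made of two reactions of a single class: from left to right as drawn, a 1,3-dipolar cycloaddition of a sulfine (a thiocarbonyl oxide) to an alkene each time.

The single change between the two structures is the group on C4: the 2-furyl member carries there a five-membered ring with one ring oxygen, attached through the carbon next to that oxygen, and the cyclobutyl member carries a saturated four-membered ring of carbons. On the left-hand side of each reaction stand two separate molecules. One is the same sulfine in both members, with an isopropyl group on C7, a double bond between C7 and S8, and O3 on S8; S8 bears a formal positive charge and O3 a formal negative charge. The other is an alkene, with a double bond between C4 and C9, where C9 is a methylene end and C4 bears the varied group. On the right-hand side stands one uncharged molecule with a five-membered ring, running C7, S8, O3, C4, C9 and back to C7. Two bonds form: C7-C9 and O3-C4. C7-S8 and C9-C4 each drops to a single bond. On both sides of both reactions the varied group sits directly on C4, an atom whose bonds change; on the right-hand side C4 is the ring carbon bonded to O3.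

The structures of reactants and products were optimised once, at B3LYP-D3(BJ)/def2-SVP, and their harmonic frequencies come from that level too; only the kind of energy changes; level and medium stay B3LYP-D3(BJ)/def2-SVP and the gas phase; a difference of 1.0 kcal/mol or less is too close to call; above that, the lower reaction energy is the more negative or less positive one; one definition serves both members: right-hand side less left-hand side, taken between the separate, relaxed molecules of the two sides; each free energy is that of ideal gases at 1 atm and 298.15 K; two molecules end as one in both reactions: translation and rotation are given up for vibration, a loss of entropy that the free energy counts and the electronic energy does not.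

In electronic energy the 2-furyl member shows a reaction energy of -39.5 kcal/mol, the cyclobutyl member one of -47.9 kcal/mol; the two differ by 8.4 kcal/mol, with the cyclobutyl member the lower.

The 2-furyl member's reaction energy in free energy amounts to -22.1 kcal/mol, the cyclobutyl member's to -29.4 kcal/mol; the cyclobutyl member's reaction energy is the lower of the two, by 7.3 kcal/mol.

The difference, the cyclobutyl member's reaction energy less the 2-furyl member's, is itself a reaction energy: that of a formal exchange, the cyclobutyl member's reaction run forwards and the 2-furyl member's run backwards.

On going from electronic energy to free energy the reaction energy of the 2-furyl member shifts by +17.4 kcal/mol, the one of the cyclobutyl member by +18.5 kcal/mol; the difference reads -8.4 kcal/mol in electronic energy and -7.3 kcal/mol in free energy and so changes by 1.1 kcal/mol.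

From 376 reactions of this class 480 pairs were formed and counted: one reaction energy shifts by 18.6 kcal/mol and a pair's difference by 0.5 kcal/mol (median sizes); in eight pairs out of ten the difference changes by 1.0 kcal/mol at most; ranking is possible in electronic energy for 374 pairs: in free energy the ranking comes out the same in 337, opposite in none, too close to call in 37; that count includes this pair.

In the case of one more pair from this class, take the difference in free energy to be its value in electronic energy: within 1.0 kcal/mol of that value eight times out of ten; of the 374 ranked pairs the ranking survives in 337; single reaction energies are shifted at least twice as much, 18.6 kcal/mol against 0.5 kcal/mol in the median; whether the harmonic treatment is right in itself, these counts do not say.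

Held against that rule, this pair's difference changes by 1.1 kcal/mol, outside the rule's 1.0 kcal/mol; the cyclobutyl member stays the lower member, in electronic energy and in free energy.

How often such an estimate holds was counted on some computed cases of the class; for further cases it may hold less often.

Oxidised sulfur needs a larger basis than def2-SVP. B3LYP-D3(BJ)/def2-SVP puts the electronic reaction energies too low: on the same geometries ωB97M-V/def2-TZVP gives -32.8 kcal/mol for the 2-furyl member and -39.0 kcal/mol for the cyclobutyl member.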